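Start with the bonds to make and break in `c1cncc([C:1]2([N+:5](=[O:9])[O-:7])CC[CH2:3]2)c1>>[O:9]=[N:5][OH:7].c1cncc([C:1]2=[CH:3]CC2)c1`: H3-O7 forms, H3-C3 breaks and C1-N5 breaks. The step drawn here, read from left to right, is a five-centre loss of nitrous acid from a nitroalkane. Now read the reactant from the drawing. It holds a four-membered carbon ring, and one ring carbon carries both a pyridine ring and a nitro group. That carbon is C1, bonded to N5. Its ring neighbour C3 carries H3, and O7 is an oxygen of the nitro group on N5. Then C3-C1 rises to a double bond, and H3 ends up on O7 in the nitrous acid.

So what do you need to ask? Does C1-N5 open while H3 is still bonded to C3, or does H3 travel in the same movement? And where on the way from reactant to product does the saddle point lie?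

Take the distances. The calculation starts from H3-C3 measuring 1.10 Å at the reactant end of the path and C1-N5 measuring 1.55 Å. The saddle point shows 1.30 Å for H3-O7 and 1.33 Å for H3-C3 and 2.37 Å for C1-N5 at the transition state, with an angle H3-C3-C1-N5 of 3° at the transition state. As a yardstick for the new bond, the calculation has H3-O7 measuring 0.98 Å at the product end of the path.

To go beyond distances, you need a scale: charges are IAO charges and bond orders are Wiberg bond orders in the IAO basis, at B3LYP-D3(BJ)/def2-SVP. How far has each bond come? C1-N5 has covered 81% of the way to its product bond order at the transition state. H3-C3 has covered 54% of the way to its product bond order, and H3-O7 has covered 49% of the way to its product bond order. Look at what is left of the two breaking bonds: the bond order of H3-C3 at the transition state, 0.45, is larger than that of C1-N5, 0.16. Over the whole structure, the three forming and breaking bonds have made 61% of their change in bond order on average at the transition state, and this is a late transition state.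

What about the bonds around them? The saddle point carries a C3-C1 bond order of 1.34 at the transition state, and the nitrogen has an N5-O7 bond order of 1.32 beside an O9-N5 bond order of 1.69.

How do the charges on N5 and H3 stand? N5 goes from a charge of 0.54 e on N5 at the reactant end of the path to a charge of 0.26 e on N5 at the transition state, and H3 goes from a charge of 0.15 e on H3 at the reactant end of the path to a charge of 0.28 e on H3 at the transition state.

Now the sequence, which was your first question. Along the path C1-N5 changes before H3-C3, and along the path H3-O7 lags behind C1-N5. Along the path H3-C3 and H3-O7 change together. The path has a single stage.

And what is moving at the top of the path? The structure has a single imaginary frequency of 1294i cm-1. H3-O7 makes up 51% of the stretching of the three forming and breaking bonds in the imaginary mode, and H3-C3 makes up 49% of the stretching of the three forming and breaking bonds in the imaginary mode. C1-N5 makes up 0% of the stretching of the three forming and breaking bonds in the imaginary mode.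

How high is the climb, then? Here the level is ωB97M-V/def2-TZVP//B3LYP-D3(BJ)/def2-SVP in the gas phase, energies are told in free energy (harmonic, 1 atm) and a barrier is measured from the minimum at the reactant end of the path, save where something else is named. For this step the calculation arrives at a barrier that comes to 41.5 kcal/mol above the minimum at the reactant end of the path, in free energy (harmonic, 1 atm) at ωB97M-V/def2-TZVP//B3LYP-D3(BJ)/def2-SVP in the gas phase. And where does the step end? You finish with a reaction energy that comes to 9.9 kcal/mol between the minima at the two ends of the path, in free energy (harmonic, 1 atm) at ωB97M-V/def2-TZVP//B3LYP-D3(BJ)/def2-SVP in the gas phase.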